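The question: how high is the barrier of the step `N#C[C:6]#[N+:1][O-:8].C/[CH:2]=[N:5]/c1ccc([N+](=O)[O-])cc1>>C[C@@H:2]1[O:8][N:1]=[C:6](C#N)[N:5]1c1ccc([N+](=O)[O-])cc1` at each level of theory, and how far does each value lie from the value at the level of the geometry?

The cyano group sits on C6, and C6 is bonded to N1, which carries O8. N1 bears a formal positive charge and O8 a formal negative one. In the other molecule, C2 carries a methyl group and a hydrogen, while N5 carries a benzene ring with a nitro group in the para position. Reading across the arrow, C6-N5 forms and O8-C2 forms, so two new bonds appear, and C2, O8, N1, C6 and N5 close a five-membered ring in the product. N5-C2 drops to a single bond. C6-N1, drawn triple on the left, is drawn double on the right.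

The step drawn here, read from left to right, is a 1,3-dipolar cycloaddition of a nitrile oxide to an imine.

The saddle point and the minima on both sides were optimised at B3LYP-D3(BJ)/def2-SVP, and every other level here is a single point on those geometries. At the saddle point the reacting atoms form a ring of five atoms. How high is the barrier at each level? How large is the reaction energy? And how far does each barrier lie from the value at the level of the geometry?

For a start, here the level is B3LYP-D3(BJ)/def2-SVP in the gas phase, energies are told in electronic energy and a barrier is measured from the separated molecules, save where something else is named. The calculation places the saddle point at a barrier that comes to 8.1 kcal/mol above the separated molecules, in electronic energy at B3LYP-D3(BJ)/def2-SVP in the gas phase. The first single point yields a barrier that comes to 11.2 kcal/mol above the separated molecules, in electronic energy at M06-2X/6-311+G(d,p)//B3LYP-D3(BJ)/def2-SVP in the gas phase. A second functional in the same basis set yields a barrier that comes to 11.2 kcal/mol above the separated molecules, in electronic energy at ωB97X-D/6-311+G(d,p)//B3LYP-D3(BJ)/def2-SVP in the gas phase. Keeping that functional and changing the basis set brings a barrier that comes to 13.5 kcal/mol above the separated molecules, in electronic energy at ωB97X-D/def2-TZVP//B3LYP-D3(BJ)/def2-SVP in the gas phase.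

Now the reaction energies, taken in the same order. The step as a whole comes out with a -35.3 kcal/mol reaction energy between the separate, relaxed molecules of the two sides, in electronic energy at B3LYP-D3(BJ)/def2-SVP in the gas phase. The first single point yields a -41.0 kcal/mol reaction energy between the separate, relaxed molecules of the two sides, in electronic energy at M06-2X/6-311+G(d,p)//B3LYP-D3(BJ)/def2-SVP in the gas phase. Next stands a -38.7 kcal/mol reaction energy between the separate, relaxed molecules of the two sides, in electronic energy at ωB97X-D/6-311+G(d,p)//B3LYP-D3(BJ)/def2-SVP in the gas phase, and then comes a -37.9 kcal/mol reaction energy between the separate, relaxed molecules of the two sides, in electronic energy at ωB97X-D/def2-TZVP//B3LYP-D3(BJ)/def2-SVP in the gas phase.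

What remains is the shift of each barrier against the level of the geometry. In electronic energy in the gas phase, the change from B3LYP-D3(BJ)/def2-SVP to M06-2X/6-311+G(d,p)//B3LYP-D3(BJ)/def2-SVP raises the barrier, counted from the separated molecules, by 3.1 kcal/mol. For the second single point, in electronic energy in the gas phase, the change from B3LYP-D3(BJ)/def2-SVP to ωB97X-D/6-311+G(d,p)//B3LYP-D3(BJ)/def2-SVP raises the barrier, counted from the separated molecules, by 3.1 kcal/mol. For the third, in electronic energy in the gas phase, the change from B3LYP-D3(BJ)/def2-SVP to ωB97X-D/def2-TZVP//B3LYP-D3(BJ)/def2-SVP raises the barrier, counted from the separated molecules, by 5.4 kcal/mol.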